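Which bonds have to be made and which lost in `CC[C:7](C)=[C:1]=O.CC[C:6](C)=[C:4]=O>>CC[C@@:7]1(C)[C:1](=O)[C@@:6](C)(CC)[C:4]1=O`?

As drawn, from left to right, this step is a [2+2] cycloaddition of two ketenes to a cyclobutane-1,3-dione.

C7-C4 forms and C1-C6 forms. These are the two new bonds of the product side, and each links an atom of one reactant to an atom of the other. C7-C1 drops to a single bond, and C6-C4 drops to a single bond. Of the bonds on the left, none is gone outright.

What are the two molecules on the left? They are one and the same compound, drawn twice with different labels. In the one, C7 carries a methyl group and an ethyl group and is double-bonded to C1, which is also double-bonded to an oxygen. In the other, C6 carries a methyl group and an ethyl group, and C4 takes the place of C1.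

What stands on the right? One molecule, built around a single four-membered ring of carbon atoms.

What sits at each ring atom? C1 and C4 are carbonyl carbons, each with a doubly bonded oxygen, and each is bonded to both C7 and C6. C7 and C6 each hold a methyl group and an ethyl group besides their two ring bonds, and no ring atom bears a hydrogen.

Electronic energies in the gas phase are used throughout; one set of geometries, optimised at B3LYP-D3(BJ)/def2-SVP, serves both levels; reaction energies are differences between the separate, relaxed molecules of the two sides.

This step's reaction energy reads -33.7 kcal/mol at B3LYP-D3(BJ)/def2-SVP and -26.4 kcal/mol at B3LYP-D3(BJ)/def2-TZVP, a shift of +7.3 kcal/mol.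

In this class, with 52 steps counted, shifts run from +6.0 kcal/mol to +8.0 kcal/mol in eight cases of ten, with a median of +6.9 kcal/mol; among those counted, this step lies inside that span.

As to a further step of the class, the estimate of the reaction energy at B3LYP-D3(BJ)/def2-TZVP is the value at B3LYP-D3(BJ)/def2-SVP plus 6.9 kcal/mol; the margin is 1.1 kcal/mol, as far as that span reaches from the median; the margin tells how well the one level can stand in for the other in this class, not how accurate either is.

For this step the rule yields -33.7 kcal/mol plus 6.9 kcal/mol, that is -26.8 kcal/mol, where B3LYP-D3(BJ)/def2-TZVP gives -26.4 kcal/mol; the difference, 0.4 kcal/mol, is inside the margin. For steps of this kind the more reliable ωB97M-V/def2-TZVP puts the reaction energy about 6 kcal/mol lower than B3LYP-D3(BJ)/def2-TZVP does, which would make it about -32 kcal/mol for this step.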